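What exactly changes, atom by atom, when this ketene meets this aldehyde?

Let us start from the groups on the reacting atoms, in the reaction as drawn: `C[C:6](Cl)=[C:1]=O.COC(=O)OC[CH:2]=[O:7]>>COC(=O)OC[C@@H:2]1[C@@:6](C)(Cl)[C:1](=O)[O:7]1`. As drawn, from left to right, this step is a [2+2] cycloaddition of a ketene with a carbonyl compound to a beta-lactone. Two molecules stand on the left. The ketene is `C[C:6](Cl)=[C:1]=O`. Its C6 carries a methyl group and a chlorine atom and is double-bonded to C1, and C1 is double-bonded to its own oxygen. The aldehyde is `COC(=O)OC[CH:2]=[O:7]`. Its C2 carries one hydrogen, is double-bonded to O7 and has a methylene group as neighbour, and the oxygen on that methylene group links it to a methyl carbonate group.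

One molecule stands on the right, `COC(=O)OC[C@@H:2]1[C@@:6](C)(Cl)[C:1](=O)[O:7]1`, and it holds a four-membered ring. Two bonds are new in it. C6-C2 forms between the substituted carbon of the ketene and the aldehyde carbon. C1-O7 forms between the central carbon of the ketene and the aldehyde oxygen. Two double bonds are gone: C6-C1 drops to a single bond, and C2-O7 drops to a single bond. C6 and C2 are stereocentres in the product, each with its configuration drawn.

Reaction energies are differences between the separate, relaxed molecules of the two sides; all energies are electronic energies in the gas phase; only the level of the energy changes: the geometries are those of B3LYP-D3(BJ)/def2-SVP. From B3LYP/def2-SVP to B3LYP-D3(BJ)/def2-SVP this step's reaction energy goes from -33.0 kcal/mol to -39.3 kcal/mol: the reaction energy shifts by -6.3 kcal/mol. Within the class, over 383 counted steps, the median shift is -5.6 kcal/mol, with eight of ten between -7.2 kcal/mol and -4.3 kcal/mol; this step is among those counted and lies inside that span. On a further step of the class, its reaction energy at B3LYP/def2-SVP less 5.6 kcal/mol stands for the one at B3LYP-D3(BJ)/def2-SVP, usually to within 1.6 kcal/mol, as far as that span reaches from the median; the margin is on the shift between the two levels alone, not on how accurate either level is. This step by the rule: -33.0 kcal/mol less 5.6 kcal/mol comes to -38.6 kcal/mol, against -39.3 kcal/mol at B3LYP-D3(BJ)/def2-SVP, a gap of 0.7 kcal/mol, inside the margin.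

How often such an estimate holds was counted on some computed cases of the class; for further cases it may hold less often.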